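Notes to self on the four-membered ketone. The reactant `N#CC[CH:4]1[CH2:9][C:3](=O)[CH2:6]1` is a ring of four carbons. C3 carries the carbonyl oxygen. Opposite it stands C4, which carries one hydrogen and the cyanomethyl group. C9 and C6 are the two methylene groups of the ring, and each of them is bonded to both C3 and C4. The cyano group is at the far end of the side chain and stays out of the bond changes, and the chain stays on C4 from start to finish.

Now the bonds. C9-C4 breaks. C6-C3 breaks. These are opposite sides of the ring, so the ring comes apart into two pieces of two ring carbons each. C3 keeps C9 as its ring neighbour, and C4 keeps C6. C9-C3 rises to a double bond, which gives the ketene `[CH2:9]=[C:3]=O` with the oxygen still on C3. C4-C6 rises to a double bond, which gives the alkene `[CH2:6]=[CH:4]CC#N` with the side chain still on C4. No two atoms that start unbonded end up bonded here.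

The step drawn here, read from left to right, is a [2+2] cycloreversion of a cyclobutanone to a ketene and an alkene.

What one would expect from these structures comes next. The forecaster reasoned that two strong carbon-carbon single bonds would have to be largely severed before the new pi bonds could repay the cost. The forecaster thought that this cost would set the height of the barrier. It expected the stability of the ketene to help only in part.

The two ring bonds should not break in step. The forecaster reasoned that the substituted C4 would accommodate developing radical or cation character better. The forecaster thought that the fragment at C9 would be stabilised by the neighbouring carbonyl. The forecaster argued that stretching C6-C3 would put unpaired character on a bare primary carbon. So C9-C4 should lengthen first, and C6-C3 should give way only past the transition state, as C3 rehybridises toward the linear ketene. The forecaster concluded that the path would run in two stages through one transition state. The forecaster judged that the transition state would be central, because so much bond breaking would have to come before any repayment.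

Conventions for these notes: energies are given in electronic energy at B3LYP-D3(BJ)/def2-SVP in the gas phase, unless something else is named, and a barrier is counted from the minimum at the reactant end of the path. Also, by bond order is meant the Wiberg bond order in the IAO basis, by charge the IAO charge.

Now the path. The thing to watch is the pair of ring bonds that have to break, and the energy beside them. 25% into the stretch of the path in which the bonds change, the electronic energy at B3LYP-D3(BJ)/def2-SVP in the gas phase stands at 39.4 kcal/mol above the minimum at the reactant end of the path; C9-C4 is 2.15 Å long (bond order 0.74), C6-C3 is 1.55 Å long (0.90).

Next question: where on this path is the saddle point? The transition state lies at 57% of the stretch of the path in which the bonds change. And how high does it stand? The calculation finds a 53.5 kcal/mol barrier in electronic energy above the minimum at the reactant end of the path at B3LYP-D3(BJ)/def2-SVP in the gas phase. Beside it stands a 58.6 kcal/mol barrier in electronic energy above the minimum at the reactant end of the path at ωB97M-V/def2-TZVP//B3LYP-D3(BJ)/def2-SVP in the gas phase. On the height, the blind forecast of 56.0 kcal/mol for the barrier in electronic energy above the minimum at the reactant end of the path at B3LYP-D3(BJ)/def2-SVP in the gas phase lies 2.5 kcal/mol over the calculated value. The blind forecast that the transition state would be central holds: judged by how far the bond changes have come, the transition state is central.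

Then a look inside the saddle point, at the pair of ring bonds again. At the transition state, C9-C4 is further along than C6-C3. Do the two bonds change together or one after the other? C9-C4 is half changed at 47% of the stretch of the path in which the bonds change, and C6-C3 is half changed at 65% of that stretch. Turning to the sequence, the blind forecast that C9-C4 would change before C6-C3 along the path holds: along the path C9-C4 changes before C6-C3. The forecast that the path would run in two stages does not hold: the path runs in one stage.

One more stop past the saddle point, with the same pair of ring bonds in view. 76% into the stretch of the path in which the bonds change, the electronic energy at B3LYP-D3(BJ)/def2-SVP in the gas phase stands at 47.3 kcal/mol above the minimum at the reactant end of the path; C9-C4 is 2.68 Å long (bond order 0.09), C6-C3 is 2.03 Å long (0.28). At 76% of that stretch the path is not yet at its end: the energy there lies 24.4 kcal/mol above the minimum at the product end of the path. The step as drawn has a reaction energy of 22.9 kcal/mol in electronic energy between the minima at the two ends of the path at B3LYP-D3(BJ)/def2-SVP in the gas phase.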